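On the left stands the dithiocarbonate `CS[C:3](=[S:7])[O:9][c:8]1cccc(Br)c1`: C3 bears a methylsulfanyl group, a double bond to S7 and a single bond to O9, and O9 carries C8, a ring carbon of a bromophenyl group. On the right stands the dithiocarbonate `CS[C:3]([S:7][c:8]1cccc(Br)c1)=[O:9]`: C3 bears the methylsulfanyl group, a double bond to O9 and a single bond to S7, and S7 carries C8. As drawn, from left to right, this step is a 1,3 shift of an aryl group from oxygen to sulfur in O-aryl thiono compounds. The new bond on the product side is C8-S7, between the ring carbon and the sulfur atom. The bond that is gone is C8-O9, between the ring carbon and the oxygen atom. In the drawing, O9-C3 rises to a double bond and C3-S7 drops to a single bond. In the reactant S7 is bonded to C3 alone, and in the product O9 is bonded to C3 alone. C8 belongs to a six-membered benzene ring, and its two ring neighbours each bear a hydrogen atom. A bromine atom stands on the ring meta to C8, with one ring carbon between them. Electronic energies in the gas phase are used throughout; both levels are run on one set of geometries, from B3LYP-D3(BJ)/def2-SVP; a reaction energy is the difference between the reactant and the product, each at its lowest located minimum. From B3LYP-D3(BJ)/def2-SVP to B3LYP-D3(BJ)/def2-TZVP this step's reaction energy goes from -13.4 kcal/mol to -15.7 kcal/mol: the reaction energy shifts by -2.3 kcal/mol. Among the 253 steps counted for this class, the shift has a median of -2.4 kcal/mol, eight of ten from -2.9 kcal/mol to -2.2 kcal/mol; among those counted, this step lies inside that span. For a further step of this class, the estimate of the reaction energy at B3LYP-D3(BJ)/def2-TZVP is the value at B3LYP-D3(BJ)/def2-SVP less 2.4 kcal/mol; 0.5 kcal/mol is the margin (how far that span reaches from its median); the margin tells how well the one level can stand in for the other in this class, not how accurate either is. On this step: -13.4 kcal/mol less 2.4 kcal/mol gives -15.8 kcal/mol; at B3LYP-D3(BJ)/def2-TZVP the calculation gives -15.7 kcal/mol, 0.1 kcal/mol away, inside the margin; without the median shift the two values lie 2.3 kcal/mol apart.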